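`FC(F)(F)c1cccc([C:1]([CH:10]=[C:5]=[O:9])=[O:4])c1.[CH2:3]=[O:2]>>FC(F)(F)c1cccc([C:1]2=[CH:10][C:5](=[O:9])[O:2][CH2:3][O:4]2)c1`

`FC(F)(F)[C:1]([CH:10]=[C:5]=[O:9])=[O:4].[CH2:3]=[O:2]>>FC(F)(F)[C:1]1=[CH:10][C:5](=[O:9])[O:2][CH2:3][O:4]1`

Taken from left to right as drawn, the one reaction is a [4+2] cycloaddition of an alpha-oxoketene with a carbonyl compound to a 1,3-dioxin-4-one and so is the other.

The single change is the group on C1. The 3-(trifluoromethyl)phenyl member has a benzene ring bonded to C1 through one of its ring carbons, and the trifluoromethyl member has the trifluoromethyl group bonded to C1 directly. Left-hand side, both members: two molecules. One is the alpha-oxoketene, with C1 double-bonded to O4, C10 joined to C1, and C5 double-bonded to C10 and to O9. The other is formaldehyde, with C3 double-bonded to O2. Right-hand side, both members: one molecule, and it holds a six-membered ring. The ring is C1, C10, C5, O2, C3, O4, closing on C1. New on the right: O4-C3 forms and C5-O2 forms, and these two bonds close the ring. No pair of atoms bonded on the left comes apart. O4-C1, C10-C5 and C3-O2 each drop to a single bond, and C1-C10 rises to a double bond. The varied group sits on C1 on both sides, so it stands on an atom whose bonds change, next to O4 and C10. In the 3-(trifluoromethyl)phenyl member, the trifluoromethyl substituent is further off, at the meta position of the benzene ring.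

Reaction energies are ranked with their signs, the more negative being the lower, and not ranked at 1.0 kcal/mol or less apart; reactants and products keep the structures optimised at B3LYP-D3(BJ)/def2-SVP, where their harmonic frequencies are computed as well; for both members the reaction energy is taken between the separate, relaxed molecules of the two sides, right-hand side less left-hand side; what is compared throughout is the reaction energy at B3LYP-D3(BJ)/def2-SVP in the gas phase; free energy is meant at 298.15 K, with each molecule as an ideal gas at 1 atm; where two molecules become one, the free motion of two is traded for vibration in one, and the entropy so lost puts the reaction energy in free energy above the electronic one.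

In electronic energy the 3-(trifluoromethyl)phenyl member shows a reaction energy of -37.9 kcal/mol, the trifluoromethyl member one of -35.2 kcal/mol; the difference comes to 2.7 kcal/mol, and the lower value belongs to the 3-(trifluoromethyl)phenyl member.

The reaction energies in free energy are -18.9 kcal/mol (the 3-(trifluoromethyl)phenyl member) and -15.6 kcal/mol (the trifluoromethyl member); the 3-(trifluoromethyl)phenyl member's reaction energy is the lower of the two, by 3.3 kcal/mol.

The trifluoromethyl member's reaction energy less the 3-(trifluoromethyl)phenyl member's equals the energy of an exchange on paper, in which the trifluoromethyl member's reaction runs forwards and the 3-(trifluoromethyl)phenyl member's backwards.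

As the kind of energy changes, the 3-(trifluoromethyl)phenyl member's reaction energy shifts by +19.0 kcal/mol, the trifluoromethyl member's by +19.6 kcal/mol; that takes the difference from +2.7 kcal/mol to +3.3 kcal/mol: a change of 0.6 kcal/mol.

The count for this class covers 824 pairs built from 468 reactions: the median shift of a reaction energy is 19.7 kcal/mol in size, the median change of a difference 0.4 kcal/mol; eight in ten differences change by 0.8 kcal/mol or less; of 551 pairs with a lower member in electronic energy, that member is still the lower in free energy in 498, the other one in 3, and the call is too close in 50; this pair was itself counted.

If a further pair from the class is to be judged, the difference in electronic energy is kept as the estimate in free energy, with 0.8 kcal/mol either way covering eight cases out of ten; of the 551 ranked pairs the ranking survives in 498; the 0.4 kcal/mol of a difference compares with 19.7 kcal/mol for a reaction energy on its own: at least double; agreement between the two settings is counted; the accuracy of the harmonic treatment is a separate matter.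

This pair: a change of 0.6 kcal/mol in the difference, within the 0.8 kcal/mol that covers eight pairs in ten; in electronic energy as in free energy, the lower reaction energy belongs to the 3-(trifluoromethyl)phenyl member.

How often such an estimate holds was counted on some computed cases of the class; for further cases it may hold less often.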